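The bonds that have to change are named by the labels of the drawn step `FC(F)[C:6]1=[CH:3][C@@H:5](c2ccccc2)[N:7]=[N:1][CH2:9]1>>FC(F)[C:6](/[CH:3]=[CH:5]\c1ccccc1)=[CH2:9].[N:7]#[N:1]`. C5-N7 and C9-N1 break. C3-C6 drops to a single bond, while C5-C3 and C6-C9 each rise to a double bond, and N1-N7 rises to a triple bond. The reactant is a ring of six atoms, running C6, C3, C5, N7, N1, C9. The phenyl group stands on C5, the difluoromethyl group stands on C6, and C9 is a methylene carbon, which becomes a methylene end in the open chain of the product. As drawn, from left to right, this step is a retro-Diels-Alder loss of dinitrogen from a 3,6-dihydropyridazine to a diene.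

The saddle point and the minima on both sides were optimised at B3LYP-D3(BJ)/def2-SVP, and each further level is a single point on those structures. Two things remain open. How high is the barrier at each level? And how far do the single-point barriers lie from the barrier at the level of the geometry?

The level is B3LYP-D3(BJ)/def2-SVP in the gas phase and the energies are given in electronic energy, unless something else is named; a barrier is counted from the reactant at its lowest located minimum. The climb from the ring to the saddle point comes out as a barrier in electronic energy above the reactant at its lowest located minimum at B3LYP-D3(BJ)/def2-SVP in the gas phase that comes to 9.3 kcal/mol. The first single point brings a barrier in electronic energy above the reactant at its lowest located minimum at M06-2X/6-311+G(d,p)//B3LYP-D3(BJ)/def2-SVP in the gas phase that comes to 11.9 kcal/mol. The second single point brings a barrier in electronic energy above the reactant at its lowest located minimum at PBE0-D3(BJ)/def2-TZVP//B3LYP-D3(BJ)/def2-SVP in the gas phase that comes to 11.9 kcal/mol.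

Now the two ends of the step: the ring `FC(F)C1=C[C@@H](c2ccccc2)N=NC1` on one side, the diene `C=C(/C=C\c1ccccc1)C(F)F` and dinitrogen `N#N` on the other. For this pair of end points the calculation finds a -30.2 kcal/mol reaction energy in electronic energy between the separate, relaxed molecules of the two sides at B3LYP-D3(BJ)/def2-SVP in the gas phase. The first single point returns a -34.6 kcal/mol reaction energy in electronic energy between the separate, relaxed molecules of the two sides at M06-2X/6-311+G(d,p)//B3LYP-D3(BJ)/def2-SVP in the gas phase. The second single point returns a -26.3 kcal/mol reaction energy in electronic energy between the separate, relaxed molecules of the two sides at PBE0-D3(BJ)/def2-TZVP//B3LYP-D3(BJ)/def2-SVP in the gas phase.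

What separates each single-point barrier from the barrier at the level of the geometry? Going from B3LYP-D3(BJ)/def2-SVP to M06-2X/6-311+G(d,p)//B3LYP-D3(BJ)/def2-SVP, in electronic energy in the gas phase, raises the barrier, counted from the reactant at its lowest located minimum, by 2.7 kcal/mol. For the remaining single point, going from B3LYP-D3(BJ)/def2-SVP to PBE0-D3(BJ)/def2-TZVP//B3LYP-D3(BJ)/def2-SVP, in electronic energy in the gas phase, raises the barrier, counted from the reactant at its lowest located minimum, by 2.6 kcal/mol.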